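Before any number is trusted, the structures have to be read. Both paths begin from the same two molecules, the ketene `C[C:3](C)=[C:2]=O` and the alkyne `c1coc([C:9]#[CH:7])c1`. In the ketene, C3 carries two methyl groups and is double-bonded to C2, and C2 is double-bonded to oxygen. In the alkyne, C9 carries the furan ring and is triple-bonded to C7, and C7 carries a hydrogen. The two paths share a good deal. Four carbons react in each of them: C2, C3, C7 and C9. Two new carbon-carbon bonds form in each. In each, C3-C2 drops to a single bond, and C9-C7 drops to a double bond. Each product as drawn holds a four-membered ring with a ketone group in it.

What has to be known next is where the paths part. The alkyne has two ends, and C2 can bond to either of them. The names of the paths say which end is meant: substituted stands for C9, the carbon with the furan ring, and unsubstituted stands for C7, the carbon with the hydrogen. On the substituted carbon to carbonyl carbon path, C2 bonds to C9 and C3 bonds to C7: `C[C:3](C)=[C:2]=O.c1coc([C:9]#[CH:7])c1>>C[C:3]1(C)[C:2](=O)[C:9](c2ccco2)=[CH:7]1`. On the unsubstituted carbon to carbonyl carbon path, C2 bonds to C7 and C3 bonds to C9: `C[C:3](C)=[C:2]=O.c1coc([C:9]#[CH:7])c1>>C[C:3]1(C)[C:2](=O)[CH:7]=[C:9]1c1ccco1`. The two products, `CC1(C)C=C(c2ccco2)C1=O` and `CC1(C)C(=O)C=C1c1ccco1`, are isomers, told apart by the neighbours of the carbon that bears the furan ring.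

Three things are open, and the drawings settle none of them. How far has each new bond come at each transition state? How high is each barrier above the shared starting molecules? And what charges do the reacting carbons carry on the way?

For the bonds and atoms below, the charges are IAO charges and the bond orders are of Wiberg's kind, in the IAO basis, at B3LYP-D3(BJ)/def2-SVP. Take the path with the new bonds C2-C9 and C3-C7. C2-C9 stands at 53% of its change in bond order at the transition state of the substituted carbon to carbonyl carbon path, while C3-C7 stands at 19% of its change in bond order. The same question on the other path concerns C2-C7 and C3-C9. C2-C7 stands at 42% of its change in bond order at the transition state of the unsubstituted carbon to carbonyl carbon path, while C3-C9 stands at 8% of its change in bond order. Where does that place each saddle point along its path? The transition state is early in both paths.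

Now the heights, and with them their basis: energies are given in electronic energy at ωB97M-V/def2-TZVP//B3LYP-D3(BJ)/def2-SVP in the gas phase, unless something else is named, and a barrier is counted from the separated molecules. How high does each path go, and how wide is the gap between the two? In the calculation, going from the substituted carbon to carbonyl carbon path to the unsubstituted carbon to carbonyl carbon path lowers the barrier in electronic energy above the separated molecules at ωB97M-V/def2-TZVP//B3LYP-D3(BJ)/def2-SVP in the gas phase by 6.8 kcal/mol, from 29.0 kcal/mol to 22.2 kcal/mol. The unsubstituted carbon to carbonyl carbon path is favoured over the substituted carbon to carbonyl carbon path, of the paths computed.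

Does that gap hang on the method behind the energies? The pair of barriers from the geometry optimisations can be set beside it. The barrier in electronic energy above the separated molecules at B3LYP-D3(BJ)/def2-SVP in the gas phase on the unsubstituted carbon to carbonyl carbon path, 14.4 kcal/mol, is lower than that on the substituted carbon to carbonyl carbon path, 23.0 kcal/mol. What of the products themselves? The reaction energy in electronic energy between the separate, relaxed molecules of the two sides at ωB97M-V/def2-TZVP//B3LYP-D3(BJ)/def2-SVP in the gas phase on the unsubstituted carbon to carbonyl carbon path, -49.0 kcal/mol, is lower than that on the substituted carbon to carbonyl carbon path, -46.7 kcal/mol.

Back to the transition states, one question at a time. Which of the two new bonds has come further at each, and is it the bond at C2 both times? At the transition state of the substituted carbon to carbonyl carbon path, C2-C9 is further along than C3-C7. At the transition state of the unsubstituted carbon to carbonyl carbon path, C2-C7 is further along than C3-C9.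

Next, the charges, atom by atom. What do the two alkyne carbons carry, C9 and then C7? One saddle point shows a charge of 0.00 e on C9 at the transition state of the substituted carbon to carbonyl carbon path and a charge of -0.12 e on C7. The other shows a charge of 0.02 e on C9 at the transition state of the unsubstituted carbon to carbonyl carbon path and a charge of -0.16 e on C7. And the carbonyl carbon, the atom that bonds to the alkyne on both paths? The charge on C2 at the transition state of the substituted carbon to carbonyl carbon path, 0.31 e, and that at the transition state of the unsubstituted carbon to carbonyl carbon path, 0.32 e, are about the same. That leaves C3, the carbon with the two methyl groups. The charge on C3 at the transition state of the unsubstituted carbon to carbonyl carbon path, -0.13 e, is more negative than that at the transition state of the substituted carbon to carbonyl carbon path, -0.08 e. Does the charge on C3 go along with the barrier in this pair? In this pair the lower barrier in electronic energy above the separated molecules at ωB97M-V/def2-TZVP//B3LYP-D3(BJ)/def2-SVP in the gas phase goes with the more negative charge on C3 at the transition state.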